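We put the step on the board: `c1cccc([C@H]2[C@@H]3/C(=N/OC)[C@H]([C@H]([N:3]2C)c2c(cccc2)Cl)CCC3)c1Cl.[CH3:9][Cl:6]>>[CH3:9][N+:3]1([C@H](c2c(Cl)cccc2)[C@H]2/C([C@H](CCC2)[C@@H]1c1c(Cl)cccc1)=N\OC)C.[Cl-:6]`. The forecaster pictured the lone pair on N3 attacking C9 from the back and pushing chloride out. As drawn, the step is an SN2 attack on an alkyl halide by a tertiary amine.

The forecaster reasoned that two charges would have to separate, and it thought that this separation would be poorly rewarded here. The forecaster judged the two ortho-chlorophenyl groups beside N3 to be an obstacle to the lone pair. The forecaster argued that these aryl groups would also withdraw some electron density inductively, and it expected the remote oxime ether to do the same. Both effects should push the barrier above that of a simple trialkylamine. The large polarizable substrate should help the ion pair. The forecaster expected weak contacts from aryl and benzylic hydrogens to the departing chloride to recover part of the cost. The forecaster reasoned from small amines with chloromethane, and it judged that the costs and the help would roughly cancel.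

The forecaster reasoned that much charge would be needed before the carbon-chlorine bond loosened, and it expected a late transition state. The forecaster expected C9-Cl6 to be stretched well beyond its normal length. The forecaster expected N3-C9 to be slightly long, because the flanking aryl groups should resist close approach of C9.

Let us wipe a corner of the board and turn to the calculation. We ask first how high the barrier stands. Barriers count from the partners' complex, as gas-phase free energy (low modes treated after Grimme, at 298 K and 1 atm), where nothing else is named. The neural network potential OrbMol v2 provided geometries and energies. For the substrate with the chloromethane, the computation gives a 48.6 kcal/mol barrier. The blind forecast of 29.0 kcal/mol for the barrier came out 19.6 kcal/mol too low. The barrier rests on one initial conformer.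

Now we look at the transition state itself. GFN2-xTB provided both the charges and the Wiberg bond orders. Both changing bonds appear there, with N3-C9 with a bond order of 0.44 in the transition structure and C9-Cl6 with a bond order of 0.47.

How long are they? We take the nitrogen side and find N3-C9 measuring 1.94 Å at the saddle. The guess of 2.00 Å for N3-C9 came out 0.06 Å too long. Beside it we set N3-C9 measuring 1.50 Å at the path's product end. On the chlorine side we write C9-Cl6 measuring 1.79 Å at the reactant end of the path next to C9-Cl6 measuring 2.35 Å at the transition state. The guess of 2.40 Å for C9-Cl6 proved 0.05 Å too long. The potential was built to copy ωB97M-V/def2-TZVPD.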